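The question is what barrier this step carries at two levels of calculation and where that barrier stands among the steps classed with it. To be made in `C=[C:1]([O:5][C:7](=C)C)[N:6](C)O>>C=[C:7](C)[N:6](C)O.C=[C:1]=[O:5]` is N6-C7; to be broken are C7-O5 and N6-C1. The steps classed with this one are steps that start from one molecule, taken from two public data sets and computed anew; they share one pattern of bonds with it: a carbon-nitrogen bond forms, a carbon-nitrogen bond breaks, a carbon-oxygen bond breaks and a carbon-oxygen single bond becomes a double bond. The class takes in which changing bonds share an atom and leaves out all else in a structure; in size the members go up to 10 non-hydrogen atoms. The reactant is a single open chain with the oxygen O5 between two alkene carbons, C1 and C7. C1 bears a methylene end through a double bond and, beside O5, the nitrogen N6. C7 bears a methylene end through a double bond and a methyl group. N6 carries a methyl group and a hydroxyl group. At the saddle point the reacting atoms C1, O5, C7 and N6 form a ring of four atoms. N6 leaves C1 and attaches to C7, O5 leaves C7 and stays on C1, and C1-O5 rises to a double bond. Two molecules come away: `C=[C:7](C)[N:6](C)O`, in which C7 now bears N6 in place of O5, and the ketene `C=[C:1]=[O:5]`, in which C1 bears O5 and the methylene end through two double bonds. Counted from the minimum at the reactant end of the path: electronic energies, gas phase, geometries from B3LYP-D3(BJ)/def2-SVP throughout. 46.3 kcal/mol at B3LYP-D3(BJ)/def2-SVP, 45.3 kcal/mol at ωB97M-V/def2-TZVP: this step's barrier moves by -1.0 kcal/mol between the two. The class's own record, 128 steps computed alike: a median move of +1.0 kcal/mol, eight of ten from -1.4 kcal/mol to +4.9 kcal/mol: this step lies inside that span. Here the allowance outweighs the class's median move, +1.0 kcal/mol; for a next step computed alike expect the barrier at ωB97M-V/def2-TZVP within 3.9 kcal/mol of its barrier at B3LYP-D3(BJ)/def2-SVP plus the class's median: in the class itself that held for eight of ten or more of the steps. With nothing added this step's barriers at B3LYP-D3(BJ)/def2-SVP and at ωB97M-V/def2-TZVP lie 1.0 kcal/mol apart; once the median is added the distance is 2.0 kcal/mol (the sum: 47.3 kcal/mol): within the allowance; here the barrier at B3LYP-D3(BJ)/def2-SVP taken as it is lies nearer than the sum. This step belongs to the 128 steps counted.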